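`C=CCN1C(=O)[CH:2]=[CH:3]C1=O.C[C:12](=[O:11])[O:10][OH:8]`
`O=C1C=CC(=O)N1C[CH:6]=[CH2:1].C[C:12](=[O:11])[O:10][OH:8]`

The molecule `C=CCN1C(=O)C=CC1=O` holds two carbon-carbon double bonds in quite different settings. Its five-membered ring contains one nitrogen and two carbonyl groups. The ring double bond joins C2 and C3, and each of these carbons bears one hydrogen and has a carbonyl carbon as its neighbour. The ring nitrogen also carries a methylene group, and that group leads to the other double bond, between C6 and the terminal carbon C1. C6 bears the chain and one hydrogen, and C1 bears two hydrogens.

What does the partner bring? In `C[C:12](=[O:11])[O:10][OH:8]` the carbon C12 carries the carbonyl oxygen O11 and the oxygen O10. O10 is bonded to O8, and O8 carries H8.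

Which bonds change on each path? Path 1 is drawn as `O=C1C=CC(=O)N1C[CH:6]=[CH2:1].C[C:12](=[O:11])[O:10][OH:8]>>O=C1C=CC(=O)N1C[C@@H:6]1[CH2:1][O:8]1.C[C:12]([OH:11])=[O:10]`. Here C1-O8 and C6-O8 form, and C1-C6 drops to a single bond. Path 2 is drawn as `C=CCN1C(=O)[CH:2]=[CH:3]C1=O.C[C:12](=[O:11])[O:10][OH:8]>>C=CCN1C(=O)[C@H:2]2[C@@H:3](C1=O)[O:8]2.C[C:12]([OH:11])=[O:10]`. Here C2-O8 and C3-O8 form, and C2-C3 drops to a single bond. The rest is common to both paths: O8-H8 and O8-O10 break, H8-O11 forms, C12-O11 drops to a single bond and O10-C12 rises to a double bond. Both oxidised products hold a three-membered ring of two carbons and one oxygen, `O=C1C=CC(=O)N1C[C@@H]1CO1` on the chain and `C=CCN1C(=O)[C@H]2O[C@H]2C1=O` on the ring. The other product in each case is `CC(=O)O`.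

Which double bond should take O8, and by what margin? The forecaster reasoned that the barrier would be set mainly by how electron-rich the alkene was. It reasoned that the chain double bond would act as a plain monosubstituted alkene. It thought that the two carbonyl groups would pull electron density out of C2-C3. The forecaster expected that path 1 would have the lower barrier, and it guessed a figure for the gap.

What follows is electronic energy at ωB97M-V/def2-TZVP on geometries from B3LYP-D3(BJ)/def2-SVP in the gas phase, with each barrier counted from the separated molecules, wherever nothing else is named. On the ranking of the two paths, the blind forecast that path 1 would have the lower barrier holds: the barrier in electronic energy above the separated molecules at ωB97M-V/def2-TZVP//B3LYP-D3(BJ)/def2-SVP in the gas phase on path 2, 28.5 kcal/mol, is higher than that on path 1, 24.7 kcal/mol. The blind forecast of 6.0 kcal/mol for the gap by which path 1 would lie below the other, both barriers taken in electronic energy above the separated molecules at ωB97M-V/def2-TZVP//B3LYP-D3(BJ)/def2-SVP in the gas phase, came out 2.2 kcal/mol too large.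

What does the saddle point of path 1 look like? By bond order is meant the Wiberg bond order in the IAO basis, at B3LYP-D3(BJ)/def2-SVP. The optimised structure has lengths of 2.02 Å for C1-O8 and 2.09 Å for C6-O8 and 1.57 Å for H8-O11 and 1.02 Å for O8-H8 and 1.85 Å for O8-O10 at the transition state of path 1. Of the two bonds from the alkene carbons to O8, C6-O8 at the transition state of path 1, 2.09 Å, is longer than C1-O8, 2.02 Å, and in terms of progress C1-O8 and C6-O8 are about equally far along at the transition state of path 1. Turning to H8, at the transition state of path 1, H8-O11 and O8-H8 are about equally far along, and at the transition state of path 1, H8-O11 is less advanced than C1-O8. For the peroxide bond, at the transition state of path 1, O8-O10 is further along than O8-H8. One figure for the whole structure is a synchronicity of 0.77 at the transition state of path 1.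

And the saddle point of path 2? This structure has lengths of 1.98 Å for C2-O8 and 1.99 Å for C3-O8 and 1.46 Å for H8-O11 and 1.06 Å for O8-H8 and 1.88 Å for O8-O10 at the transition state of path 2. At the alkene carbons, C2-O8 at the transition state of path 2, 1.98 Å, and C3-O8, 1.99 Å, are about the same, and at the transition state of path 2, C2-O8 and C3-O8 are about equally far along. Around H8, H8-O11 at the transition state of path 2, 1.46 Å, is longer than O8-H8, 1.06 Å, and H8-O11 and O8-H8 are about equally far along at the transition state of path 2. C3-O8 is further along than H8-O11 at the transition state of path 2. For the peroxide bond, at the transition state of path 2, O8-H8 is less advanced than O8-O10. The overall figure here comes to a synchronicity of 0.83 at the transition state of path 2. The transition state is early in both paths.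

How do the two saddle points stand against each other in energy? The barrier in electronic energy above the separated molecules at ωB97M-V/def2-TZVP//B3LYP-D3(BJ)/def2-SVP in the gas phase of path 1 lies 3.8 kcal/mol below that of path 2, and path 1 is favoured over path 2, of the paths computed. The geometries carry a second pair of barriers: the barrier in electronic energy above the separated molecules at B3LYP-D3(BJ)/def2-SVP in the gas phase on path 1, 12.3 kcal/mol, is lower than that on path 2, 15.8 kcal/mol. On the product side, the reaction energy in electronic energy between the separate, relaxed molecules of the two sides at ωB97M-V/def2-TZVP//B3LYP-D3(BJ)/def2-SVP in the gas phase on path 1, -49.9 kcal/mol, is lower than that on path 2, -44.2 kcal/mol.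

What do the two structures share, and where do they part? The two paths are about the same in the O8-O10 distance and the mean share of their change in bond order that the several forming and breaking bonds have made, all at the transition state. The contrast lies around H8. On the bond that H8 is leaving, O8-H8 at the transition state of path 1, 1.02 Å, is shorter than that bond at the transition state of path 2, 1.06 Å. On the bond that H8 is joining, H8-O11 at the transition state of path 2, 1.46 Å, is shorter than that bond at the transition state of path 1, 1.57 Å. Across the whole structure, the synchronicity at the transition state of path 1, 0.77, is smaller than that at the transition state of path 2, 0.83.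

Does the H8-O11 distance at the transition state go along with the barrier?

In this pair the lower barrier in electronic energy above the separated molecules at ωB97M-V/def2-TZVP//B3LYP-D3(BJ)/def2-SVP in the gas phase goes with the longer H8-O11 distance at the transition state.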